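Look first at what you can read off the drawings. One partner is `[CH2:3]=[CH:5]OCC`, with its ethoxy group on C5 and a methylene end at C3. The other is `[CH2:6]=[C:9](Cl)[CH:7]=[O:8]` in the chloro member and `[CH2:6]=[C:9](F)[CH:7]=[O:8]` in the fluoro member, where the aldehyde oxygen O8 sits on C7 and the methylene end C6 is double-bonded to C9. What has been changed? Only the halogen on C9. Two bonds form, C6-C3 and O8-C5. Where does that put the halogen? C9 forms no new bond itself, but it stands right beside C6, which does.

What should the halogen do to the barrier? The forecaster reasoned that negative charge would gather on C9 as the new bonds grow. It thought that the lone pairs of fluorine would push back into the pi system and destabilize that charge. It argued that chlorine would donate less and would be more polarizable. It expected the empty antibonding orbitals of chlorine to accept the growing charge at C9. It concluded that the chloro member would have the lower barrier, and it guessed the size of the gap.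

What follows is electronic energy at ωB97M-V/def2-TZVP on geometries from B3LYP-D3(BJ)/def2-SVP in the gas phase wherever nothing else is named, with each barrier counted from the separated molecules. Start with the direction: the blind forecast that the chloro member would have the lower barrier holds: the barrier in electronic energy above the separated molecules at ωB97M-V/def2-TZVP//B3LYP-D3(BJ)/def2-SVP in the gas phase for the chloro member, 16.5 kcal/mol, is lower than that for the fluoro member, 20.5 kcal/mol. The blind forecast of 1.5 kcal/mol for the gap by which the chloro member would lie below the other, both barriers taken in electronic energy above the separated molecules at ωB97M-V/def2-TZVP//B3LYP-D3(BJ)/def2-SVP in the gas phase, came out 2.5 kcal/mol too small. In the calculation, the barrier in electronic energy above the separated molecules at ωB97M-V/def2-TZVP//B3LYP-D3(BJ)/def2-SVP in the gas phase of the fluoro member lies 4.0 kcal/mol above that of the chloro member.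

Now open the two transition states, with one definition in hand: by bond order is meant the Wiberg bond order in the IAO basis, by charge the IAO charge, at B3LYP-D3(BJ)/def2-SVP. Begin at the end of the ring beside the halogen's carbon, where C6 meets C3, and take the charges on the other reacting atoms in the same view: the two members are about the same in the C6-C3 distance, the charge on O8, the charge on C3 and the charge on C5, all at the transition state.

Now go across to O8, which is two bonds away from C9. What does the optimised geometry show there? O8-C5 at the transition state of the chloro member, 2.48 Å, is longer than that bond at the transition state of the fluoro member, 2.42 Å. Compare the two forming bonds within each member: at the transition state of the chloro member, C6-C3 is further along than O8-C5, and at the transition state of the fluoro member, O8-C5 is less advanced than C6-C3. Return to C6 for one charge: the charge on C6 at the transition state of the fluoro member, -0.23 e, is more negative than that at the transition state of the chloro member, -0.20 e. How far along the path do these saddle points stand? The transition state is early in both members.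

And where does the step end? The products are `CCO[C@H]1CCC(Cl)=CO1` and `CCO[C@@H]1CCC(F)=CO1`. As computed, the reaction energy in electronic energy between the separate, relaxed molecules of the two sides at ωB97M-V/def2-TZVP//B3LYP-D3(BJ)/def2-SVP in the gas phase for the fluoro member, -33.2 kcal/mol, is higher than that for the chloro member, -36.5 kcal/mol. A second pair of barriers stands beside the first: the barrier in electronic energy above the separated molecules at B3LYP-D3(BJ)/def2-SVP in the gas phase for the fluoro member, 12.2 kcal/mol, is higher than that for the chloro member, 8.9 kcal/mol.

And the O8-C5 distance at the transition state: how does it go with the barrier?

In this pair the lower barrier in electronic energy above the separated molecules at ωB97M-V/def2-TZVP//B3LYP-D3(BJ)/def2-SVP in the gas phase goes with the longer O8-C5 distance at the transition state.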